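The case under discussion opens with the drawn reaction `O=C(Nc1nccs1)c1c([CH:7](Cl)Cl)nc2ccccc2c1O.O=C1c2ccccc2C(=O)[N:2]1[O:9]>>O=C(Nc1nccs1)c1c([C:7](Cl)Cl)nc2ccccc2c1O.O=C1c2ccccc2C(=O)[N:2]1[OH:9]`. In the substrate, C7 carries two chlorine atoms and H7, and it is attached to a ring carbon that is bonded to the ring nitrogen. The adjacent ring carbon bears the amide group that carries the thiazole ring. In the phthalimide oxyl, O9 is bonded to N2, and N2 stands between the two carbonyl groups of the five-membered imide ring. On the right-hand side, the former H7 is bonded to O9, and C7 is left with its two chlorine atoms and the ring. So the H7-O9 bond forms and the C7-H7 bond breaks. The drawing shows a hydrogen atom transfer to the phthalimide N-oxyl radical.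

The forecaster was shown the drawings, the changing bonds, the method and what was asked, but no number. The forecaster reasoned that the transition state would benefit from positive charge building on the carbon partner. It reasoned that the two chlorines and the electron-poor ring would make C7 a poor donor, so the polar effect should work against the step. The forecaster argued that part of the attraction between the partners would be lost at the transition state. It concluded that both effects would raise the barrier.

For the geometry, the forecaster judged the step to be about thermoneutral or slightly uphill. It reasoned that the bond formed at O9 would be rather weak and that C7-H7 would be weakened by delocalisation into the ring and by the chlorine lone pairs. A step of that kind should place the hydrogen near the centre, with C7-H7 expected to be the longer of the two distances. The forecaster inferred a marginally late transition state from the uphill character and the poor donor ability of C7.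

On the energetics, gas-phase electronic energy is meant, counted from the complex of the two partners. The origin of both geometries and energies is OrbMol v2 (a neural network potential). The potential mimics ωB97M-V with def2-TZVPD. Each electronic energy holds a correction from a small network taught on related steps at the potential's target DFT level. The computation returns a 24.2 kcal/mol barrier for the transfer of H7 from C7 to O9. The blind forecast of 16.5 kcal/mol for the barrier ended up 7.7 kcal/mol too low. Beside it stands an energy of reaction of 3.7 kcal/mol from the first minimum to the last, with the products together as one complex. The start is one located arrangement of the partners, in one conformer, which need not be the lowest.

The geometry comes next. At the nitrogen of the imide, the computed structures have N2-O9 measuring 1.25 Å at the start of the path, an N2-O9 distance of 1.32 Å at the transition state and an N2-O9 distance of 1.36 Å at the product end of the path. On the carbon side, the reactant has C7-H7 measuring 1.08 Å in the path's first minimum and the saddle point has a C7-H7 distance of 1.32 Å at the saddle point. The guess of 1.31 Å for C7-H7 was 0.01 Å too short. On the oxygen side, the product has H7-O9 measuring 0.97 Å at the path's product end and the saddle point has H7-O9 of length 1.23 Å at the saddle. The guess of 1.20 Å for H7-O9 was 0.03 Å too short. The electronic energies hold no zero-point energy, while a hydrogen moves in this step. A hydrogen bond that is not drawn joins a hydrogen on nitrogen that stays on its atom to a carbonyl oxygen (two bonds from N2) at the saddle point and at the end. A hydrogen bond that is not drawn joins a hydrogen on nitrogen of the substrate that stays on its atom to O9 at the start.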